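The bonds to account for stand in `N#C[C:2](=[CH2:3])[CH-:5][N+:4]#[C:8]C(F)(F)F>>N#C[C:2]1=[CH:5][N:4]=[C:8](C(F)(F)F)[CH2:3]1`. One bond has to be made: C8-C3 forms, a new bond between the methylene carbon C3 and C8, the carbon that bears the trifluoromethyl group. No bond breaks as drawn. C2-C3 drops to a single bond, N4-C8 drops from a triple to a double bond, and C5-C2 rises to a double bond. The cyano group stays on C2. The formal charges on C5 and N4 are gone in the product. As drawn, from left to right, this step is a 1,5-electrocyclisation of a C-vinyl nitrile ylide.

Before anyone quotes a barrier for this, some things need settling. What kind of energy is meant? Where does the count start? Which method supplies the number? And how high is the climb to the saddle point once those choices are made?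

For this step, energies are given in electronic energy at ωB97M-V/def2-TZVP//B3LYP-D3(BJ)/def2-SVP in the gas phase and a barrier is counted from the reactant at its lowest located minimum, unless something else is named. Under that convention, the calculation finds an 11.8 kcal/mol barrier above the reactant at its lowest located minimum, in electronic energy at ωB97M-V/def2-TZVP//B3LYP-D3(BJ)/def2-SVP in the gas phase.

A careful reader asks next about the zero. This step has one reactant molecule, so separated partners play no part in it. The minimum at the reactant end of the path is a starting point of its own. Counted from there, the step has an 11.9 kcal/mol barrier above the minimum at the reactant end of the path, in electronic energy at ωB97M-V/def2-TZVP//B3LYP-D3(BJ)/def2-SVP in the gas phase.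

Then comes the method. What happens to the number if the structures stay as they are and only the energy evaluation is exchanged? Here are the same geometries under several methods: on the geometries optimised at B3LYP-D3(BJ)/def2-SVP, the saddle point's and those of the minima on both sides, the barrier in electronic energy above the reactant at its lowest located minimum in the gas phase comes to 13.2 kcal/mol at B3LYP-D3(BJ)/def2-SVP, 11.9 kcal/mol at B3LYP-D3(BJ)/6-31G(d), 13.2 kcal/mol at B3LYP-D3(BJ)/def2-TZVP, 12.8 kcal/mol at PBE0-D3(BJ)/def2-SVP and 11.8 kcal/mol at ωB97M-V/def2-TZVP.

Each of those values can also be held against the level at which the geometries were optimised, one comparison at a time. Begin with the other basis set of the same functional: from B3LYP-D3(BJ)/def2-SVP to B3LYP-D3(BJ)/6-31G(d)//B3LYP-D3(BJ)/def2-SVP the barrier, counted from the reactant at its lowest located minimum, falls by 1.3 kcal/mol; both barriers are in electronic energy in the gas phase. Next comes the triple-zeta basis set: from B3LYP-D3(BJ)/def2-SVP to B3LYP-D3(BJ)/def2-TZVP//B3LYP-D3(BJ)/def2-SVP the barrier, counted from the reactant at its lowest located minimum, moves by 0.0 kcal/mol: the two values count as about the same; both barriers are in electronic energy in the gas phase. The last comparison exchanges the functional: from B3LYP-D3(BJ)/def2-SVP to PBE0-D3(BJ)/def2-SVP//B3LYP-D3(BJ)/def2-SVP the barrier, counted from the reactant at its lowest located minimum, moves by 0.4 kcal/mol: the two values count as about the same; both barriers are in electronic energy in the gas phase.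

One question is left: where does the step lead? The product `N#CC1=CN=C(C(F)(F)F)C1` holds a five-membered ring. The step has a reaction energy that comes to -46.1 kcal/mol between the minima at the two ends of the path, in electronic energy at B3LYP-D3(BJ)/def2-SVP in the gas phase. It also has a reaction energy that comes to -52.8 kcal/mol between the minima at the two ends of the path, in electronic energy at ωB97M-V/def2-TZVP//B3LYP-D3(BJ)/def2-SVP in the gas phase.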